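`CC[S@:9](=O)c1cccc(C#N)c1.C[C:4](=[O:2])[O:6][OH:7]`

On one side stands a sulfur, S9, that carries an ethyl group, an aryl ring and an oxygen, and the ring bears a cyano group meta to S9. On the other side stands a peracid. Its outer oxygen O7 carries H7 and is bonded to O6, and O6 sits on C4, which also holds a methyl group and the carbonyl oxygen O2. The reaction as drawn is `CC[S@:9](=O)c1cccc(C#N)c1.C[C:4](=[O:2])[O:6][OH:7]>>CC[S@:9](=O)(c1cccc(C#N)c1)=[O:7].C[C:4]([OH:2])=[O:6]`. As drawn, from left to right, this step is an oxidation of a sulfoxide to a sulfone by a peracid.

Which bonds have to change? S9-O7 forms, H7-O2 forms, O7-H7 breaks and O7-O6 breaks. C4-O2 drops to a single bond and O6-C4 rises to a double bond.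

How hard should the attack of S9 on O7 be? The forecaster reasoned that a sulfoxide sulfur would offer a less available lone pair than a simple sulfide. It thought the ring with its cyano group would withdraw further density from S9. The ethyl group should push the other way, too weakly to offset the ring. The forecaster expected a barrier somewhat above that of the corresponding sulfide.

What should the step release? The forecaster reasoned that a weak oxygen-oxygen single bond would be traded for a very strong sulfur-oxygen bond. It expected the new oxygen-hydrogen bond of the acid to add to the driving force. The forecaster judged that the arene would change this little.

How high is the saddle point, then? The level is ωB97M-V/def2-TZVP//B3LYP-D3(BJ)/def2-SVP in the gas phase and the energies are given in electronic energy, unless something else is named; a barrier is counted from the separated molecules. The calculation finds a 19.0 kcal/mol barrier in electronic energy above the separated molecules at ωB97M-V/def2-TZVP//B3LYP-D3(BJ)/def2-SVP in the gas phase. The blind forecast of 20.0 kcal/mol for the barrier in electronic energy above the separated molecules at ωB97M-V/def2-TZVP//B3LYP-D3(BJ)/def2-SVP in the gas phase was 1.0 kcal/mol too high, which counts as a hit.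

Where does the count begin? The separated molecules are one zero, and the complex that the two partners form is another. That second zero gives a 23.1 kcal/mol barrier in electronic energy above the complex of the two partners at ωB97M-V/def2-TZVP//B3LYP-D3(BJ)/def2-SVP in the gas phase. The gap between the two zeros can also be read at the level of the geometries. Counted from the complex of the two partners the barrier in electronic energy at B3LYP-D3(BJ)/def2-SVP in the gas phase is 6.9 kcal/mol higher than counted from the separated molecules. The depth of the complex is no sharp number here: in a double-zeta basis close partners borrow each other's basis functions, and that lowers both the complex and the transition state by a few kcal/mol against the separated molecules.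

What does the level of theory do to the same structures? The barrier in electronic energy above the separated molecules in the gas phase, always with the saddle point and the minima on both sides as optimised at B3LYP-D3(BJ)/def2-SVP, comes to 6.8 kcal/mol at B3LYP-D3(BJ)/def2-SVP, 22.4 kcal/mol at M06-2X/def2-TZVP, 17.6 kcal/mol at ωB97X-D/def2-SVP and 19.0 kcal/mol at ωB97M-V/def2-TZVP. In electronic energy in the gas phase, the change from B3LYP-D3(BJ)/def2-SVP to M06-2X/def2-TZVP//B3LYP-D3(BJ)/def2-SVP raises the barrier, counted from the separated molecules, by 15.6 kcal/mol. In the same way, in electronic energy in the gas phase, the change from B3LYP-D3(BJ)/def2-SVP to ωB97X-D/def2-SVP//B3LYP-D3(BJ)/def2-SVP raises the barrier, counted from the separated molecules, by 10.8 kcal/mol.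

And the medium? Going from the gas phase to a conductor-like polarizable continuum model of acetonitrile at B3LYP-D3(BJ)/def2-SVP, in electronic energy, raises the barrier, counted from the separated molecules, by 1.7 kcal/mol. Then, going from the gas phase to the SMD (solvation model based on density) continuum model of acetonitrile at B3LYP-D3(BJ)/def2-SVP, in electronic energy, raises the barrier, counted from the separated molecules, by 2.6 kcal/mol. A second solvent comes next, and going from the gas phase to a conductor-like polarizable continuum model of toluene at B3LYP-D3(BJ)/def2-SVP, in electronic energy, moves the barrier, counted from the separated molecules, by 0.9 kcal/mol, which counts as about the same. Last, going from the gas phase to the SMD (solvation model based on density) continuum model of toluene at B3LYP-D3(BJ)/def2-SVP, in electronic energy, raises the barrier, counted from the separated molecules, by 1.7 kcal/mol.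

Where does the step lead? The calculation has a reaction energy in electronic energy between the minima at the two ends of the path at ωB97M-V/def2-TZVP//B3LYP-D3(BJ)/def2-SVP in the gas phase that comes to -76.2 kcal/mol. The same path shows a reaction energy in electronic energy between the minima at the two ends of the path at B3LYP-D3(BJ)/def2-SVP in the gas phase that comes to -62.2 kcal/mol. The step also carries a reaction energy in electronic energy between the separate, relaxed molecules of the two sides at ωB97M-V/def2-TZVP//B3LYP-D3(BJ)/def2-SVP in the gas phase that comes to -69.5 kcal/mol. The blind forecast of -58.0 kcal/mol for the reaction energy in electronic energy between the separate, relaxed molecules of the two sides at ωB97M-V/def2-TZVP//B3LYP-D3(BJ)/def2-SVP in the gas phase was 11.5 kcal/mol too high.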